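Which bonds have to be made and broken in `C=[C:6](C)[CH2:7]C.N[NH2:3]>>C[CH3:7].C=[C:6](C)[NH:3]N`, how is the barrier of this step corrected between its two kinds of energy, and what margin does that leave for a further step of its class? C7-H3 forms, C6-N3 forms, N3-H3 breaks and C7-C6 breaks. The bonds that change in this step: a carbon-hydrogen bond forms, a carbon-nitrogen bond forms, a carbon-carbon bond breaks and a hydrogen-nitrogen bond breaks; the members of its class, steps that start from two molecules, drawn from a public data set and recomputed here, share this pattern. Of a structure only the changing bonds, and which of them have an atom in common, decide on membership; 10 non-hydrogen atoms is the largest member's size.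

The alkene `C=[C:6](C)[CH2:7]C` has five carbons. C6 is its branching carbon: it is doubly bonded to a terminal methylene group, and it also carries a methyl group and C7. C7 is a methylene carbon with two hydrogens, and its remaining neighbour is a methyl group. The partner `N[NH2:3]` is hydrazine, two nitrogens joined by a single bond, each with two hydrogens. N3 is one of these nitrogens and H3 is one of the two hydrogens on it. At the saddle point the reacting atoms C6, C7, H3 and N3 form a ring of four atoms. The two molecules exchange fragments: the carbon skeleton is cut between C6 and C7, and the hydrazine is cut between N3 and H3. The ethane `C[CH3:7]` is new, with H3 as the third hydrogen on C7. The other product, `C=[C:6](C)[NH:3]N`, is a hydrazine with an alkenyl group: C6 now bears N3 where it bore C7, and N3 now bears C6 where it bore H3.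

Both barriers count from the separated molecules, at B3LYP-D3(BJ)/def2-SVP, with geometries and harmonic frequencies of that level, as ideal gases at 298.15 K and 1 atm each; in this class two molecules meet at the saddle point. A Gibbs free energy of activation adds to the electronic barrier the changes in zero-point energy, thermal enthalpy and, times minus the temperature, entropy. +9.4 kcal/mol: that is the correction of this step, whose barrier is 74.1 kcal/mol in electronic energy and 83.5 kcal/mol in free energy. At the saddle point the two partners travel and tumble as one body; the free motion that is lost shows in the entropy term, +11.3 kcal/mol by itself. +9.7 kcal/mol is the median correction over 88 of the class's steps, and +8.3 kcal/mol to +11.2 kcal/mol holds four in five of them; the step told here lies inside that range. A margin of 1.5 kcal/mol around the electronic barrier plus 9.7 kcal/mol took in at least four in five of these steps: keep it for a further step. 74.1 kcal/mol plus 9.7 kcal/mol makes 83.8 kcal/mol; computed: 83.5 kcal/mol; the gap, 0.3 kcal/mol, lies inside the margin. On the same geometries the more reliable ωB97M-V/def2-TZVP gives this step an electronic barrier of 82.8 kcal/mol.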